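We begin at the reactant end of the path, with every bond of the bicycle in place: `CO[C@H]1[C@@H](C)[C@H:4]2[N:3]=[N:7][C@@H:1]1[CH:5]=[N:2]2>>CO[C@H]1[C@@H](C)[CH:4]=[N:2][CH:5]=[CH:1]1.[N:7]#[N:3]`.

The reactant has two bridgeheads, C1 and C4, and three bridges run between them. One bridge is the pair N7 and N3, joined by a double bond, with N7 on C1 and N3 on C4. The second is the pair C5 and N2, also joined by a double bond, with C5 on C1 and N2 on C4. The third is a pair of saturated carbons: the one that bears the methoxy group is tied to C1, and the one that bears the methyl group is tied to C4. Any two of the bridges make up a six-membered ring.

As drawn, from left to right, this step is a retro-Diels-Alder loss of dinitrogen from the bridged adduct of an azine and an alkene or allene.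

Two bonds break, C1-N7 and N3-C4, and N7-N3 rises to a triple bond in the dinitrogen that leaves. In the ring that stays, C1-C5 rises to a double bond, C4-N2 rises to a double bond, and N2-C5 drops to a single bond. That ring has six members, with N2 as its one nitrogen, and it keeps the methoxy and the methyl group.

Where does the transition state lie? The transition state lies at 26% of the stretch of the path in which the bonds change.

The atoms to look at on the climb are C1, N7, N3 and C4. Here the level is B3LYP-D3(BJ)/def2-SVP in the gas phase, energies are told in electronic energy and a barrier is measured from the minimum at the reactant end of the path, save where something else is named. The bond orders are of Wiberg's kind, in the IAO basis. How long are C1-N7 and N3-C4 on the climb, and what energy stands beside those lengths? 25% into the stretch of the path in which the bonds change, the electronic energy at B3LYP-D3(BJ)/def2-SVP in the gas phase stands at 7.0 kcal/mol above the minimum at the reactant end of the path; C1-N7 is 1.84 Å long (bond order 0.58), N3-C4 is 1.77 Å long (0.62).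

How high is the barrier to the loss of N7 and N3? The calculation finds a barrier that comes to 7.0 kcal/mol above the minimum at the reactant end of the path, in electronic energy at B3LYP-D3(BJ)/def2-SVP in the gas phase. Beside it stands a barrier that comes to 10.3 kcal/mol above the minimum at the reactant end of the path, in electronic energy at ωB97M-V/def2-TZVP//B3LYP-D3(BJ)/def2-SVP in the gas phase.

How far have C1-N7 and N3-C4 come at the transition state, counted in bond order? At the transition state the two breaking bonds stand, on average, at 38% of their change in bond order; under 40% counts as early and over 60% as late, so it is early; the per cent of the stretch measures something else, the place on the way. The path has a single stage.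

On the other side of the transition state, the atoms to look at are the same four, with N7 and N3 leaving. How much is left of C1-N7 and N3-C4 there? 97% into the stretch of the path in which the bonds change, the electronic energy at B3LYP-D3(BJ)/def2-SVP in the gas phase stands at 21.5 kcal/mol below the minimum at the reactant end of the path; C1-N7 is 2.54 Å long (bond order 0.05), N3-C4 is 2.47 Å long (0.06). The path goes on beyond the point at 97% of that stretch: the energy there is still 13.3 kcal/mol above the minimum at the product end of the path. The step comes out with a reaction energy of -34.8 kcal/mol between the minima at the two ends of the path, in electronic energy at B3LYP-D3(BJ)/def2-SVP in the gas phase.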